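`C[C@@:5]1(C#N)[CH2:8][CH:1]=[N:9]1>>C/[C:5](C#N)=[N:9]\[CH:1]=[CH2:8]`

`CC(=O)O[C@:5]1(C)[CH2:8][CH:1]=[N:9]1>>CC(=O)O/[C:5](C)=[N:9]/[CH:1]=[CH2:8]`

As drawn, from left to right, either reaction is a four-electron ring opening of a 1-azetine.

The single change between the two structures lies on C5: the cyano member carries a cyano group there, bound through its carbon, and the acetoxy member carries an acetoxy group, bound through an oxygen atom. Each reactant is a four-membered ring of three carbon atoms and one nitrogen atom, with one carbon-nitrogen double bond in it. C5 also bears a methyl group and is joined to the methylene carbon C8 and to N9, while C1 carries one hydrogen and stands between C8 and N9. In both members C8-C5 breaks and no new bond forms between separate atoms. C8-C1 rises to a double bond, N9-C5 rises to a double bond, and C1-N9 drops to a single bond. The varied group sits on C5, one end of the breaking bond. Each product is an open chain: N9 bears a vinyl group made of C1 and C8, and C5 is an imine carbon bearing the methyl group and the cyano or acetoxy group.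

Both members' barriers are counted from the reactant at its lowest located minimum; the level and the medium stay the same throughout: B3LYP-D3(BJ)/def2-SVP, in the gas phase; the geometries come from B3LYP-D3(BJ)/def2-SVP for both kinds of energy, the harmonic frequencies from the same level; which barrier is the lower is said only for gaps over 1.0 kcal/mol; a free energy here means 298.15 K and an ideal gas at 1 atm for every molecule. The cyano member's barrier stands at 34.7 kcal/mol and the acetoxy member's at 28.8 kcal/mol in electronic energy, a gap of 5.9 kcal/mol with the acetoxy member as the lower. In free energy the calculation gives 33.0 kcal/mol for the cyano member and 27.4 kcal/mol for the acetoxy member; the gap is 5.6 kcal/mol, and the lower barrier is the acetoxy member's. With the change of the kind of energy the cyano member's barrier moves by -1.7 kcal/mol and the acetoxy member's by -1.4 kcal/mol; taken as the acetoxy member's barrier less the cyano member's, the gap is -5.9 kcal/mol in electronic energy and -5.6 kcal/mol in free energy, a move of 0.3 kcal/mol. With 399 pairs of 336 reactions of this class counted, the same change of the kind of energy moves a barrier by 1.6 kcal/mol in the median and a pair's gap by 0.3 kcal/mol, sizes without sign; eight of ten gaps move by 0.7 kcal/mol or less; 266 of the pairs have a gap that is called in electronic energy: in free energy the order is kept in 251 of these, turned round in none and too close to call in 15; this pair is one of those counted. As for a further pair of this class, the gap in free energy is usually found within 0.7 kcal/mol of the gap in electronic energy; a barrier by itself moves by 1.6 kcal/mol in the median, at least twice as far as a gap (0.3 kcal/mol); the 0.7 kcal/mol comes from the spread of the gaps' moves and holds nothing of the error of the harmonic treatment. This pair's own move of the gap, 0.3 kcal/mol, lies within the 0.7 kcal/mol of eight in ten; the pair's order holds: the acetoxy member has the lower barrier in electronic energy and in free energy.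

How often such an estimate holds was counted on some computed cases of the class; for further cases it may hold less often.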